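Start with what sits on the reacting atoms, and read it off the drawing of `C[N-:6][N+:7]#[C:9]C(F)(F)F`. N6 carries a methyl group and a formal negative charge. N7 stands in the middle, carries the formal positive charge and is bonded to N6 and C9. C9 carries the trifluoromethyl group. Now your second partner, `O=[N+]([O-])c1cccc(C[C:1]#[CH:3])c1`. C3 is the end of the triple bond and carries one hydrogen. C1 is the inner alkyne carbon, and next to it sits a methylene group that leads to a six-membered ring with a nitro group on it. The whole step as drawn is `C[N-:6][N+:7]#[C:9]C(F)(F)F.O=[N+]([O-])c1cccc(C[C:1]#[CH:3])c1>>C[n:6]1[n:7][c:9](C(F)(F)F)[cH:3][c:1]1Cc1cccc([N+](=O)[O-])c1`. As drawn, from left to right, this step is a 1,3-dipolar cycloaddition of a nitrile imine to an alkyne.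

What has to happen, going by the drawing? Compare the two sides and you find two new bonds: C9-C3 forms and N6-C1 forms. Which atoms does that tie into a ring? N6, N7, C9, C3 and C1, five atoms, and on the right of the arrow you see them as one ring that carries the methyl group on N6, the trifluoromethyl group on C9 and the methylene group on C1. C3 keeps its hydrogen. The drawing stops there, and it leaves you questions about the path. You have to follow it from the reactant end to the product end with the calculation in hand.

Before any number, you need two conventions. Here barriers are counted from the complex of the two partners; unless something else is named they are given in electronic energy, in the gas phase, at B3LYP-D3(BJ)/def2-SVP. Also, the charges are IAO charges and the bond orders are of Wiberg's kind, in the IAO basis.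

Where does the transition state lie? The transition state is reached at 17% of the stretch of the path in which the bonds change. Now look at the atoms C9 and C3, and at N6 and C1: at 17% of the stretch of the path in which the bonds change the electronic energy at B3LYP-D3(BJ)/def2-SVP in the gas phase is 12.3 kcal/mol above the complex of the two partners, with C9-C3 at 2.19 Å (bond order 0.26), N6-C1 at 2.67 Å (0.14).

How high is the barrier? The calculation gives a barrier of 12.3 kcal/mol in electronic energy above the complex of the two partners at B3LYP-D3(BJ)/def2-SVP in the gas phase. Beside it stands a barrier of 14.3 kcal/mol in electronic energy above the complex of the two partners at ωB97M-V/def2-TZVP//B3LYP-D3(BJ)/def2-SVP in the gas phase.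

How far have the two forming bonds changed at the transition state? At the transition state the two forming bonds stand, on average, at 15% of their change in bond order; under 40% counts as early and over 60% as late, so it is early; the per cent of the stretch measures something else, the place on the way.

Do the two new bonds change together or one after the other? Along the path C9-C3 changes before N6-C1. C9-C3 is half changed at 36% of the stretch of the path in which the bonds change, and N6-C1 is half changed at 61% of that stretch. The path has a single stage.

Turn now to C9-C3 and N6-C1 once more: at 74% of the stretch of the path in which the bonds change the electronic energy at B3LYP-D3(BJ)/def2-SVP in the gas phase is 42.5 kcal/mol below the complex of the two partners, with C9-C3 at 1.47 Å (bond order 1.14), N6-C1 at 1.95 Å (0.80). At 74% of that stretch the path is not yet at its end: the energy there lies 65.2 kcal/mol above the minimum at the product end of the path. The calculation gives a reaction energy in electronic energy between the minima at the two ends of the path at B3LYP-D3(BJ)/def2-SVP in the gas phase that comes to -107.7 kcal/mol.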